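What sits on the reacting atoms as drawn? The reaction is `C[C:6](=O)[OH:4].C[CH:5]=[C:3](O)O>>C[C:6](=O)[C:3](O)(O)[C@@H:5](C)[OH:4]`. Acetic acid, `C[C:6](=O)[OH:4]`, has its carbonyl carbon C6 bonded to a methyl group, a doubly bonded oxygen and the hydroxyl oxygen O4. Its partner, `C[CH:5]=[C:3](O)O`, is an alkene: C3 bears two hydroxyl groups and is double-bonded to C5, and C5 bears a methyl group and one hydrogen.

The bonds that change in this step: a carbon-carbon bond forms, a carbon-oxygen bond forms, a carbon-oxygen bond breaks and a carbon-carbon double bond becomes a single bond; the members of its class, steps that start from two molecules, drawn from a public data set and recomputed here, share this pattern.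

For the class it counts which bonds change and which of them share an atom, nothing else in the molecules; no member has more than 10 non-hydrogen atoms.

Which atoms does each new bond join? C6-C3 forms between the carbonyl carbon of the acid and the alkene carbon with the two hydroxyl groups. O4-C5 forms between the hydroxyl oxygen of the acid and the alkene carbon with the methyl group.

Which bonds give way in the same step? C6-O4 breaks, and the acid loses its carbon-oxygen single bond. C3-C5 drops to a single bond, and the alkene is gone.

How are the four reacting atoms linked at the saddle point? There they form a ring of four atoms, in the sequence C6, C3, C5, O4.

What is new in the product, `C[C:6](=O)[C:3](O)(O)[C@@H:5](C)[OH:4]`? C6 is now a ketone carbon bonded to C3, which has become a saturated carbon bearing two hydroxyl groups. C5 is a stereocentre bearing the hydroxyl oxygen O4.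

The two barriers are taken from the separated molecules; one level serves throughout, B3LYP-D3(BJ)/def2-SVP, for geometries and harmonic frequencies too; free energies are for ideal gases at 1 atm each, 298.15 K; in this class two molecules meet at the saddle point.

A Gibbs free energy of activation adds to the electronic barrier the changes in zero-point energy, thermal enthalpy and, times minus the temperature, entropy.

In free energy the barrier of this step reads 66.1 kcal/mol, in electronic energy 50.8 kcal/mol: they differ by the correction, +15.3 kcal/mol.

+16.0 kcal/mol is the entropy term by itself: where two molecules moved and turned freely, one unit does so at the saddle point, and the rest has become vibration.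

+12.6 kcal/mol is the median correction over 170 of the class's steps, and +9.8 kcal/mol to +14.2 kcal/mol holds four in five of them; the step told here lies over that range.

On a further step of the class add 12.6 kcal/mol to the electronic barrier and keep a margin of 2.8 kcal/mol: that held in at least four of five counted steps.

Here: 63.4 kcal/mol by the sum, 66.1 kcal/mol by the calculation: 2.7 kcal/mol apart, inside the margin; the margin is the longer of that range's two sides from the median, so a step beyond the end nearer the median can still lie inside it.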